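Take the reaction as drawn, and read from its labels which groups sit at the reacting atoms: `C[N+:9](=[CH2:4])[N-:7]C(=O)C(F)(F)F.C/[CH:1]=[CH:2]\C=O>>C[N:9]1[CH2:4][C@H:2](C=O)[C@H:1](C)[N:7]1C(=O)C(F)(F)F`. As drawn, from left to right, this step is a 1,3-dipolar cycloaddition of an azomethine imine to an alkene.

What sits at each reacting atom? In the molecule with the two nitrogens, C4 is a methylene end, with two hydrogens and a double bond to N9. N9 carries a methyl group and the formal positive charge. N7 is joined to N9, carries the formal negative charge and bears a trifluoroacetyl group through its carbonyl carbon. And the other molecule? C1 and C2 are the two carbons of its double bond, each with one hydrogen. C1 bears a methyl group and C2 a formyl group, and the drawing puts these two groups cis across the double bond.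

Which bonds must change? C4-C2 forms, joining the methylene end to the carbon with the formyl group. N7-C1 forms, joining the acylated nitrogen to the carbon with the methyl group. C4-N9 drops to a single bond, and C2-C1 drops to a single bond. What stands on the right of the arrow? A five-membered ring of N9, C4, C2, C1 and N7, with no formal charge on either nitrogen. C1 and C2 are stereocentres there, each drawn with a set configuration.

One level serves throughout, B3LYP-D3(BJ)/def2-SVP, and the energies are electronic; the geometries are those optimised in the gas phase, and a solvent model enters by single-point energies on them; every barrier is taken from the separated molecules. In a conductor-like polarizable continuum model of acetonitrile this step's barrier is 5.7 kcal/mol; in the SMD (solvation model based on density) continuum model of acetonitrile it is 5.1 kcal/mol, and the shift is -0.6 kcal/mol. With 247 steps of this class counted, the median of the shifts is -0.7 kcal/mol, and -1.2 kcal/mol to -0.4 kcal/mol is the span of eight in ten; this step belongs to those counted and lies within that span. When a further step of the class is taken up, take 0.7 kcal/mol off its barrier in the conductor-like model of acetonitrile to estimate the one in the SMD model of acetonitrile; the margin on that is 0.5 kcal/mol, the span's greatest distance from the median; no error of a continuum model is in that margin, only the spread of the shift; the margin of this class is larger than half of its median shift (0.5 kcal/mol against 0.7 kcal/mol): in eight of ten counted steps the barrier shifts the same way, by -1.2 kcal/mol at one end and -0.4 kcal/mol at the other. For the step at hand, 5.7 kcal/mol less 0.7 kcal/mol gives 5.0 kcal/mol, beside 5.1 kcal/mol computed in the SMD model of acetonitrile, and that leaves 0.1 kcal/mol, inside the margin; the barrier in the conductor-like model of acetonitrile, left as it is, lies 0.6 kcal/mol from the value computed in the SMD model of acetonitrile.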